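Start with what sits where. In `C[N:3]=[N+:9]=[N-:6]` a methyl group sits on N3, and that is the one substituent: the chain runs N3, N9, N6, from the nitrogen bearing the methyl group to a bare terminal nitrogen. As drawn, N9 carries the formal plus charge, N6 the formal minus charge, and N3 is neutral. So this is methyl azide, three nitrogens in a row with one carbon group at one end.

In `CC[C:5]#[C:8]C(=O)OC` the reacting carbons are C5 and C8, joined by a triple bond. C5 carries an ethyl group, attached through its methylene carbon. C8 carries a methyl ester, attached through the carbonyl carbon, with the methoxy oxygen on that same carbon. Neither alkyne carbon has a hydrogen, so each end of the triple bond has one substituent, and the two substituents differ.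

The whole change as drawn: `C[N:3]=[N+:9]=[N-:6].CC[C:5]#[C:8]C(=O)OC>>CC[c:5]1[n:3](C)[n:9][n:6][c:8]1C(=O)OC`. The two ends of the nitrogen chain attach to the two ends of the triple bond: N3-C5 forms and N6-C8 forms, and that closes a ring. Nothing breaks. The nitrogen with the methyl group meets the carbon with the ethyl group, and the terminal nitrogen meets the carbon with the ester. C5-C8, triple in the alkyne, is a ring bond in the product, and N3-N9 and N9-N6 are ring bonds there too.

The product `CC[c:5]1[c:8](C(=O)OC)[n:6][n:9][n:3]1C` is a triazole with five ring atoms, in the order N3, N9, N6, C8, C5: three nitrogens and two carbons, drawn with no formal charges. The methyl group stays on N3, the ethyl group stays on C5, so these two groups sit on neighbouring ring atoms. The ester stays on C8, next to N6. N9 and N6 carry no substituent.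

As drawn, this reaction is a 1,3-dipolar cycloaddition of an azide to an alkyne; a card of that class is counted over 56 such reactions that we have computed ourselves, each with a path that joins its two ends; all of them pair an azide with an internal alkyne or ethyne. A barrier counts from the separated molecules; all energies are electronic, at ωB97M-V/def2-TZVP//B3LYP-D3(BJ)/def2-SVP in the gas phase. From 15.1 kcal/mol to 21.6 kcal/mol run the middle eight tenths of the card's barriers; the median of all is 20.0 kcal/mol. Tried on its own members, each left out in turn, the median of the others misses the calculated barrier by 2.0 kcal/mol on the mean; 75% of these estimates lie within two kcal/mol. Made without this reaction, the estimate is 20.0 kcal/mol. Its calculated barrier is 17.8 kcal/mol. This barrier lies inside the span in which eight of ten of the card's barriers lie. At 2.2 kcal/mol too high, the estimate's miss is about as large as the card's mean error of 2.0 kcal/mol. At the saddle point, N3-C5: between 2.15 Å and 2.30 Å in eight of ten of the card's reactions, 2.23 Å by the card's estimate, 2.12 Å in the calculation; N6-C8: between 2.12 Å and 2.25 Å in eight of ten of the card's reactions, 2.16 Å by the card's estimate, 2.25 Å in the calculation. By how far its bonds have changed, this is an early transition state.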